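In `C[C:9](C)=[C:5]=O.c1coc([C:6]#[CH:7])c1>>C[C:9]1(C)[C:5](=O)[C:6](c2ccco2)=[CH:7]1`, the ketene carbon C9 carries two methyl groups and is double-bonded to C5, which also carries the double-bonded oxygen. On the alkyne, C6 carries a furan ring, joined through the ring carbon next to the furan oxygen, and C7 carries one hydrogen. C9-C7 forms and C5-C6 forms, while C9-C5 drops to a single bond and C6-C7 drops to a double bond. The drawn product has the ketone oxygen and the furan ring on a four-membered ring. As drawn, from left to right, this step is a [2+2] cycloaddition of a ketene with an alkyne to a cyclobutenone.

The forecaster reasoned that C5 would be strongly electrophilic. It reasoned that positive charge building on C7 would be relayed into C6 and the furan ring, which should lower the barrier relative to a plain alkyl alkyne, but that premise is mistaken, since the furan can delocalise a positive charge on C6 and not one on C7. The two methyl groups on C9 should make the ketene less reactive, but they should also favour ring closure. The forecaster judged that these effects would partly offset each other. Two pi bonds, one of them the weak ketene pi bond, would be traded for two new single bonds, and that exchange should release energy. Conjugation with the furan ring in the product should add to the gain, and the four-membered ring should take back part of it.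

Energies are given in electronic energy at ωB97M-V/def2-TZVP//B3LYP-D3(BJ)/def2-SVP in the gas phase, unless something else is named, and a barrier is counted from the separated molecules. The calculation finds a 29.0 kcal/mol barrier in electronic energy above the separated molecules at ωB97M-V/def2-TZVP//B3LYP-D3(BJ)/def2-SVP in the gas phase. The blind forecast of 29.0 kcal/mol for the barrier in electronic energy above the separated molecules at ωB97M-V/def2-TZVP//B3LYP-D3(BJ)/def2-SVP in the gas phase is exactly the calculated value and counts as a hit.

Zero-point energy comes in next, and the saddle point stands at a 28.9 kcal/mol barrier in electronic energy with zero-point energy above the separated molecules at ωB97M-V/def2-TZVP//B3LYP-D3(BJ)/def2-SVP in the gas phase. The enthalpy scale shows a 28.6 kcal/mol barrier in enthalpy above the separated molecules at ωB97M-V/def2-TZVP//B3LYP-D3(BJ)/def2-SVP in the gas phase. Turning to free energy, going from electronic energy to free energy (harmonic, 1 atm) at B3LYP-D3(BJ)/def2-SVP in the gas phase raises the barrier, counted from the separated molecules, by 11.7 kcal/mol. The same saddle point then carries a 40.7 kcal/mol barrier in free energy (harmonic, 1 atm) above the separated molecules at ωB97M-V/def2-TZVP//B3LYP-D3(BJ)/def2-SVP in the gas phase. The treatment of low modes after Grimme gives each vibration an entropy between that of a harmonic oscillator and that of a free rotor, closer to the rotor the softer the vibration, while zero-point energy and enthalpy stay harmonic. With low modes handled this way, the saddle point has a 41.7 kcal/mol barrier in free energy (low modes after Grimme, 1 atm) above the separated molecules at ωB97M-V/def2-TZVP//B3LYP-D3(BJ)/def2-SVP in the gas phase. Moving to the other standard state, the harmonic treatment gives a 38.8 kcal/mol barrier in free energy (harmonic, 1 M) above the separated molecules at ωB97M-V/def2-TZVP//B3LYP-D3(BJ)/def2-SVP in the gas phase. The treatment after Grimme on that standard state gives a 39.8 kcal/mol barrier in free energy (low modes after Grimme, 1 M) above the separated molecules at ωB97M-V/def2-TZVP//B3LYP-D3(BJ)/def2-SVP in the gas phase.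

What remains is where the step leads. The path has a -41.9 kcal/mol reaction energy in electronic energy between the minima at the two ends of the path at ωB97M-V/def2-TZVP//B3LYP-D3(BJ)/def2-SVP in the gas phase. The step also has a -42.4 kcal/mol reaction energy in electronic energy between the minima at the two ends of the path at B3LYP-D3(BJ)/def2-SVP in the gas phase. The two sides have a -46.7 kcal/mol reaction energy in electronic energy between the separate, relaxed molecules of the two sides at ωB97M-V/def2-TZVP//B3LYP-D3(BJ)/def2-SVP in the gas phase. The blind forecast of -38.0 kcal/mol for the reaction energy in electronic energy between the separate, relaxed molecules of the two sides at ωB97M-V/def2-TZVP//B3LYP-D3(BJ)/def2-SVP in the gas phase lies 8.7 kcal/mol over the calculated value.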